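`c1ccc(S/[CH:1]=[CH:9]/[CH:5]=[CH2:6])cc1.FC[CH:8]=[O:3]`

Look at the ring of six atoms in which the bonds change at the saddle point: C1, C9, C5, C6, O3 and C8. Which molecules bring these atoms? You can read that from the reaction as drawn: `c1ccc(S/[CH:1]=[CH:9]/[CH:5]=[CH2:6])cc1.FC[CH:8]=[O:3]>>FC[C@H:8]1[C@@H:1](Sc2ccccc2)[CH:9]=[CH:5][CH2:6][O:3]1`.

As drawn, from left to right, this step is a hetero-Diels-Alder reaction of a diene with a heterodienophile.

What do you see on the left? C1 carries the sulfur with its phenyl ring, and the chain runs C1, C9, C5, C6, with double bonds at C1-C9 and C5-C6. The partner is an aldehyde: its carbon C8 bears the fluoromethyl group, and its oxygen is O3. Which bonds must form? Two bonds form, C1-C8 and C6-O3. C1-C9, C5-C6 and C8-O3 each drop to a single bond, and C9-C5 rises to a double bond. The saddle point has the endo shape. It was optimised at B3LYP-D3(BJ)/def2-SVP, as were the minima on both sides, and every other level you meet today is a single point on those geometries.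

What is open? How high is the barrier, what is the reaction energy, and how far do these numbers differ from level to level?

Unless something else is named, barriers are counted from the separated molecules and given in electronic energy, in the gas phase, at B3LYP-D3(BJ)/def2-SVP. Start with the level of the geometry, where the calculation gives a barrier of 18.3 kcal/mol at B3LYP-D3(BJ)/def2-SVP in the gas phase, in electronic energy, above the separated molecules. For the two sides of the step you have a -28.5 kcal/mol reaction energy at B3LYP-D3(BJ)/def2-SVP in the gas phase, in electronic energy, between the separate, relaxed molecules of the two sides.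

Now keep the basis set and change the functional. What does that single point say? It yields a barrier of 16.7 kcal/mol at PBE0-D3(BJ)/def2-SVP//B3LYP-D3(BJ)/def2-SVP in the gas phase, in electronic energy, above the separated molecules. Beside it stands a -36.3 kcal/mol reaction energy at PBE0-D3(BJ)/def2-SVP//B3LYP-D3(BJ)/def2-SVP in the gas phase, in electronic energy, between the separate, relaxed molecules of the two sides. In electronic energy in the gas phase, the change from B3LYP-D3(BJ)/def2-SVP to PBE0-D3(BJ)/def2-SVP//B3LYP-D3(BJ)/def2-SVP lowers the barrier, counted from the separated molecules, by 1.6 kcal/mol.

Next, take another basis set as well, and with it another functional. You now meet a barrier of 25.9 kcal/mol at M06-2X/def2-TZVP//B3LYP-D3(BJ)/def2-SVP in the gas phase, in electronic energy, above the separated molecules. The two sides of the step stand at a -26.9 kcal/mol reaction energy at M06-2X/def2-TZVP//B3LYP-D3(BJ)/def2-SVP in the gas phase, in electronic energy, between the separate, relaxed molecules of the two sides. In electronic energy in the gas phase, the change from B3LYP-D3(BJ)/def2-SVP to M06-2X/def2-TZVP//B3LYP-D3(BJ)/def2-SVP raises the barrier, counted from the separated molecules, by 7.6 kcal/mol.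

One functional remains on that basis set. What does it give? The last single point brings a barrier of 25.9 kcal/mol at ωB97M-V/def2-TZVP//B3LYP-D3(BJ)/def2-SVP in the gas phase, in electronic energy, above the separated molecules. With it comes a -26.7 kcal/mol reaction energy at ωB97M-V/def2-TZVP//B3LYP-D3(BJ)/def2-SVP in the gas phase, in electronic energy, between the separate, relaxed molecules of the two sides. In electronic energy in the gas phase, the change from B3LYP-D3(BJ)/def2-SVP to ωB97M-V/def2-TZVP//B3LYP-D3(BJ)/def2-SVP raises the barrier, counted from the separated molecules, by 7.6 kcal/mol.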